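Look at the two molecules before you think of any energy. The diene `N#C/[CH:8]=[CH:9]/[CH:2]=[CH2:6]` carries a cyano group on C8, while its other end, C6, is a plain methylene end. The aldehyde `C1CC1[CH:3]=[O:7]` carries a cyclopropyl ring on its carbonyl carbon C3, and O7 bears nothing beyond C3.

What has to happen to reach `N#C[C@H:8]1[CH:9]=[CH:2][CH2:6][C@H:3](C2CC2)[O:7]1`? C6-C3 forms and C8-O7 forms. Inside the diene, C6-C2 drops to a single bond and C9-C8 drops to a single bond, while C2-C9 rises to a double bond. In the aldehyde, C3-O7 drops to a single bond. At the transition state the reacting atoms form a ring of six atoms, and its shape is exo.

Now you ask how high the barrier is. That question hides two others. From which starting point do you count? And which level of theory gives the energy? One saddle point can carry several numbers. Here is the convention for this talk: what follows is electronic energy at ωB97M-V/def2-TZVP on geometries from B3LYP-D3(BJ)/def2-SVP in the gas phase wherever nothing else is named, with each barrier counted from the separated molecules.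

Under that convention the climb to the saddle point comes out as a barrier of 32.2 kcal/mol in electronic energy above the separated molecules at ωB97M-V/def2-TZVP//B3LYP-D3(BJ)/def2-SVP in the gas phase.

What if the two partners meet and form a complex before they react? Then the complex is a starting point of its own, and the calculation finds a barrier of 35.1 kcal/mol in electronic energy above the complex of the two partners at ωB97M-V/def2-TZVP//B3LYP-D3(BJ)/def2-SVP in the gas phase. How far apart do the two zeros lie at the level of the geometries? There, counted from the complex of the two partners the barrier in electronic energy at B3LYP-D3(BJ)/def2-SVP in the gas phase is 4.4 kcal/mol higher than counted from the separated molecules. One caution: in a basis of this size each partner borrows the other's basis functions once the two are close, which lowers the complex and the transition state by a few kcal/mol against the separated molecules (basis-set superposition).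

Next you keep the geometries and the separated molecules as zero, and you change the level alone. Set side by side, on the geometries optimised at B3LYP-D3(BJ)/def2-SVP, the saddle point's and those of the minima on both sides, the barrier in electronic energy above the separated molecules in the gas phase comes to 28.2 kcal/mol at B3LYP-D3(BJ)/def2-SVP, 34.9 kcal/mol at B3LYP/6-31G(d), 31.3 kcal/mol at B3LYP-D3(BJ)/def2-TZVP, 32.8 kcal/mol at M06-2X/def2-TZVP and 32.2 kcal/mol at ωB97M-V/def2-TZVP.

How does each of these stand against the geometry's own level? With the triple-zeta basis, in electronic energy in the gas phase, the change from B3LYP-D3(BJ)/def2-SVP to B3LYP-D3(BJ)/def2-TZVP//B3LYP-D3(BJ)/def2-SVP raises the barrier, counted from the separated molecules, by 3.1 kcal/mol. With another functional, in electronic energy in the gas phase, the change from B3LYP-D3(BJ)/def2-SVP to M06-2X/def2-TZVP//B3LYP-D3(BJ)/def2-SVP raises the barrier, counted from the separated molecules, by 4.5 kcal/mol. And for the remaining entry, in electronic energy in the gas phase, the change from B3LYP-D3(BJ)/def2-SVP to B3LYP/6-31G(d)//B3LYP-D3(BJ)/def2-SVP raises the barrier, counted from the separated molecules, by 6.7 kcal/mol.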